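`FC(F)(F)[C:1]#[N+:2][O-:6].COC[C:7]#[CH:5]>>COC[c:7]1[c:1](C(F)(F)F)[n:2][o:6][cH:5]1`

`FC(F)(F)[C:1]#[N+:2][O-:6].COB(OC)[C:7]#[CH:5]>>COB(OC)[c:7]1[c:1](C(F)(F)F)[n:2][o:6][cH:5]1`

The two reactions shown share their class: either one, taken from left to right as drawn, is a 1,3-dipolar cycloaddition of a nitrile oxide to an alkyne.

Same in both reactions: the left-hand side holds two molecules, and one of them is the identical nitrile oxide, with a trifluoromethyl group on C1, C1 triple-bonded to N2, and N2 bonded to O6, a formal plus charge on N2 and a formal minus charge on O6. The other molecule is a terminal alkyne, C7 triple-bonded to C5, with hydrogen on C5. The right-hand side is one neutral molecule, a ring of five atoms running C1, N2, O6, C5, C7 and back to C1. Two bonds are new on the right: C1-C7 forms and O6-C5 forms, and these close the ring. C1-N2 and C7-C5 are drawn as triple bonds on the left and as double bonds in the ring on the right, and the formal charges are gone. The changed group sits on C7, an atom whose bonds change, on both sides of each reaction. In the methoxymethyl member it is joined to C7 through a methylene carbon, and the ether oxygen stands on that carbon. In the dimethoxyboryl member it is joined to C7 through boron, which carries two methoxy groups.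

For both members the reaction energy is taken between the separate, relaxed molecules of the two sides, right-hand side less left-hand side; the four numbers rest on the structures optimised at B3LYP-D3(BJ)/def2-SVP, on which the harmonic frequencies are computed at the same level; a difference of 1.0 kcal/mol or less is too close to call; above that, the lower reaction energy is the more negative or less positive one; the reaction energies compared come from the single level B3LYP-D3(BJ)/def2-SVP, for the gas phase; zero-point correction means adding, for each molecule, the energy that its harmonic vibrations keep at absolute zero.

The methoxymethyl member has a reaction energy of -87.9 kcal/mol in electronic energy, the dimethoxyboryl member one of -84.4 kcal/mol, so that the methoxymethyl member lies 3.5 kcal/mol lower.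

The methoxymethyl member's reaction energy in the zero-point-corrected energy amounts to -83.4 kcal/mol, the dimethoxyboryl member's to -79.6 kcal/mol; the two differ by 3.8 kcal/mol, with the methoxymethyl member the lower.

The difference, the dimethoxyboryl member's reaction energy less the methoxymethyl member's, is itself a reaction energy: that of a formal exchange, the dimethoxyboryl member's reaction run forwards and the methoxymethyl member's run backwards.

The methoxymethyl member's reaction energy shifts by +4.5 kcal/mol between electronic energy and the zero-point-corrected energy; the dimethoxyboryl member's shifts by +4.8 kcal/mol; the difference between the two changes by 0.3 kcal/mol, from +3.5 kcal/mol to +3.8 kcal/mol.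

Within the class (245 counted pairs from 172 reactions), a reaction energy shifts by 4.8 kcal/mol in the median, a difference by 0.2 kcal/mol (sizes only); eight in ten differences change by 0.4 kcal/mol at most; for the 156 pairs that can be ranked in electronic energy, the ranking in the zero-point-corrected energy is the same in 152, reversed in none and too close to call in 4; this pair is one of the pairs counted for the class.

If a further pair from the class is to be judged, the difference in electronic energy serves as the estimate in the zero-point-corrected energy, to within 0.4 kcal/mol eight times out of ten; of the 156 ranked pairs the ranking survives in 152; for a single reaction energy the median shift is 4.8 kcal/mol: at least twice a difference's 0.2 kcal/mol; the counts compare one setting with the other and give no verdict on the harmonic treatment.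

This pair: a change of 0.3 kcal/mol in the difference, within the 0.4 kcal/mol that covers eight pairs in ten; and the methoxymethyl member keeps the lower reaction energy from electronic energy to the zero-point-corrected energy.

How often such an estimate holds was counted on some computed cases of the class; for further cases it may hold less often.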